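`N#CC/[CH:4]=[CH:5]/[CH2:6][O:3][CH:7]=[CH2:1]>>N#CC[C@H:4]([CH2:1][CH:7]=[O:3])[CH:5]=[CH2:6]`

`FC(F)/[CH:4]=[CH:5]/[CH2:6][O:3][CH:7]=[CH2:1]>>FC(F)[C@H:4]([CH2:1][CH:7]=[O:3])[CH:5]=[CH2:6]`

The two reactions shown share their class: either one, taken from left to right as drawn, is a Claisen-type [3,3]-sigmatropic rearrangement of an allyl vinyl or allyl aryl ether, sulfide or amine.

The one change between the two structures is the group on C4: a cyanomethyl group in the cyanomethyl member, a difluoromethyl group in the difluoromethyl member. On the left-hand side of each reaction stands an open-chain ether, in which O3 joins a vinyl unit through C7 and an allyl unit through C6. On the right-hand side stands an aldehyde with C7 as its carbonyl carbon, and that chain ends at C1, which is bonded to C4. C4 also carries a vinyl unit, made up of C5 and C6. In both members C1-C4 forms and O3-C6 breaks. C7-O3 and C6-C5 rise to double bonds, while C1-C7 and C5-C4 drop to single bonds. The changed group sits directly on C4 on both sides, so it is attached to an atom whose bonds change: a doubly bonded carbon on the left, and on the right the carbon that holds the new bond.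

Structures are not part of the comparison: reactants and products are the gas-phase ones in both media; right-hand side less left-hand side, taken between the reactant and the product, each at its lowest located minimum: that is either member's reaction energy; lower means more negative or less positive, and a lower member is named only where the two differ by more than 1.0 kcal/mol; neither the kind of energy nor the level changes: each number is an electronic reaction energy at B3LYP-D3(BJ)/def2-SVP.

The reaction energies in the gas phase are -17.5 kcal/mol (the cyanomethyl member) and -18.0 kcal/mol (the difluoromethyl member); with a difference of 0.5 kcal/mol no lower member is named.

Taken in a conductor-like polarizable continuum model of acetonitrile, the reaction energy is -17.5 kcal/mol in the cyanomethyl member's case and -18.8 kcal/mol in the difluoromethyl member's: the difluoromethyl member is lower in reaction energy by 1.3 kcal/mol.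

Subtracting the cyanomethyl member's reaction energy from the difluoromethyl member's gives the energy of a formal exchange: the difluoromethyl member's reaction forwards, the cyanomethyl member's backwards.

Between the gas phase and the conductor-like model of acetonitrile the shifts in reaction energy are 0.0 kcal/mol for the cyanomethyl member, -0.8 kcal/mol for the difluoromethyl member: the difference goes from -0.5 kcal/mol to -1.3 kcal/mol, a change of 0.8 kcal/mol.

The count for this class covers 1,477 pairs built from 1,515 reactions: the median shift of a reaction energy is 1.1 kcal/mol in size, the median change of a difference 0.5 kcal/mol; eight in ten differences change by 1.1 kcal/mol or less; of 1,083 pairs with a lower member in the gas phase, that member is still the lower in the conductor-like model of acetonitrile in 952, the other one in none, and the call is too close in 131; this pair was itself counted.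

In the case of one more pair from this class, the difference in the gas phase is kept as the estimate in the conductor-like model of acetonitrile, with 1.1 kcal/mol either way covering eight cases out of ten; the ranking is kept in 952 of 1,083 ranked pairs; single reaction energies are shifted at least twice as much, 1.1 kcal/mol against 0.5 kcal/mol in the median; agreement between the two settings is counted; the accuracy of the continuum model is a separate matter.

This pair's own difference changes by 0.8 kcal/mol between the two settings, within the rule's 1.1 kcal/mol; the call is too close in the gas phase; in the conductor-like model of acetonitrile the lower reaction energy belongs to the difluoromethyl member.

How often such an estimate holds was counted on some computed cases of the class; for further cases it may hold less often.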